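As drawn, the reactant `C1CCC([C@@H:6]([O:7][CH:3]=[CH2:9])[CH:8]=[CH2:1])C1` is an ether whose oxygen O7 joins two unsaturated arms. On one side O7 carries a vinyl group, C3 bonded to the oxygen and C9 as its terminal methylene. On the other side it is bonded to the stereocentre C6, which bears three further things: a hydrogen, a cyclopentyl ring, and a second vinyl group made of C8 and the terminal methylene C1. The cyclopentyl ring sits next to the reacting atoms and takes no part in the bond changes. The product `C1CCC(/[CH:6]=[CH:8]/[CH2:1][CH2:9][CH:3]=[O:7])C1` is an open-chain aldehyde that keeps this ring at the end of an alkene.

Reading one structure against the other gives the bond changes. C9-C1 forms between the two terminal methylene carbons, and O7-C6 breaks. Around them the multiple bonds move by one position each. C3-O7 rises to a double bond and makes the aldehyde group, while C6-C8 rises to a double bond and makes the new alkene beside the cyclopentyl ring. C9-C3 drops to a single bond, and C8-C1 drops to a single bond. At the saddle point the reacting atoms form a ring of six atoms, and the located structure has the boat shape.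

The saddle point and the minima on both sides were optimised at B3LYP-D3(BJ)/def2-SVP; every other level enters as a single point on these structures. Two questions are then open. How high is the barrier at the geometry's own level? And what does each of the other levels make of this same step?

The convention comes before any energy: the level is B3LYP-D3(BJ)/def2-SVP in the gas phase and the energies are given in electronic energy, unless something else is named; a barrier is counted from the reactant at its lowest located minimum. For the climb from the ether to the boat saddle point, the calculation finds a barrier of 29.1 kcal/mol in electronic energy above the reactant at its lowest located minimum at B3LYP-D3(BJ)/def2-SVP in the gas phase. Keeping the name of the method and changing the basis set leads to a barrier of 27.6 kcal/mol in electronic energy above the reactant at its lowest located minimum at B3LYP-D3(BJ)/def2-TZVP//B3LYP-D3(BJ)/def2-SVP in the gas phase. The next level in the series yields a barrier of 32.6 kcal/mol in electronic energy above the reactant at its lowest located minimum at PBE0-D3(BJ)/def2-SVP//B3LYP-D3(BJ)/def2-SVP in the gas phase. A further single point delivers a barrier of 37.3 kcal/mol in electronic energy above the reactant at its lowest located minimum at M06-2X/def2-TZVP//B3LYP-D3(BJ)/def2-SVP in the gas phase. The series of barriers closes with a barrier of 35.7 kcal/mol in electronic energy above the reactant at its lowest located minimum at ωB97X-D/def2-TZVP//B3LYP-D3(BJ)/def2-SVP in the gas phase.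

The shifts come next, with the levels taken in the same order. Set against B3LYP-D3(BJ)/def2-SVP, B3LYP-D3(BJ)/def2-TZVP//B3LYP-D3(BJ)/def2-SVP lowers the barrier, counted from the reactant at its lowest located minimum, by 1.5 kcal/mol, both in electronic energy in the gas phase. Set against B3LYP-D3(BJ)/def2-SVP, PBE0-D3(BJ)/def2-SVP//B3LYP-D3(BJ)/def2-SVP raises the barrier, counted from the reactant at its lowest located minimum, by 3.5 kcal/mol, both in electronic energy in the gas phase. Set against B3LYP-D3(BJ)/def2-SVP, M06-2X/def2-TZVP//B3LYP-D3(BJ)/def2-SVP raises the barrier, counted from the reactant at its lowest located minimum, by 8.2 kcal/mol, both in electronic energy in the gas phase. Set against B3LYP-D3(BJ)/def2-SVP, ωB97X-D/def2-TZVP//B3LYP-D3(BJ)/def2-SVP raises the barrier, counted from the reactant at its lowest located minimum, by 6.6 kcal/mol, both in electronic energy in the gas phase.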